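`O=[C:6]=[CH:7]Cl.Clc1ccccc1[CH:9]=[O:3]>>O=[C:6]1[C@H:7](Cl)[C@@H:9](c2ccccc2Cl)[O:3]1`

`O=[C:6]=[CH:7]F.Clc1ccccc1[CH:9]=[O:3]>>O=[C:6]1[C@@H:7](F)[C@H:9](c2ccccc2Cl)[O:3]1`

The pair shown is made of two reactions of a single class: from left to right as drawn, a [2+2] cycloaddition of a ketene with a carbonyl compound to a beta-lactone each time.

Both reactions have the same aldehyde on the left-hand side: a benzene ring that carries the formyl group, with C9 as the formyl carbon and O3 as its oxygen, and a chlorine on the neighbouring ring carbon. The partner of the aldehyde in each case is a ketene, in which C6 bears the oxygen and C7 bears one hydrogen and one halogen. The right-hand side of each reaction is a single molecule built around a four-membered ring of one oxygen and three carbons. The atoms of that ring are O3, C6, C7 and C9. Two bonds are new on the right-hand side: C7-C9, between the halogen-bearing ketene carbon and the aldehyde carbon, and C6-O3, between the other ketene carbon and the aldehyde oxygen. C7-C6 drops to a single bond, and C9-O3 drops to a single bond. No pair of atoms bonded on the left-hand side is unbonded on the right-hand side. The one group changed is the halogen on C7: chlorine in the chloro member, fluorine in the fluoro member. On each side it sits directly on C7, itself an atom whose bonds change: on the left-hand side C7 is doubly bonded to C6, and on the right-hand side it is singly bonded to both C6 and C9.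

The level B3LYP-D3(BJ)/def2-SVP and the gas phase are common to the four reaction energies; the structures of reactants and products were optimised once, at B3LYP-D3(BJ)/def2-SVP, and their harmonic frequencies come from that level too; for both members the reaction energy is taken between the separate, relaxed molecules of the two sides, right-hand side less left-hand side; a difference of 1.0 kcal/mol or less is too close to call; above that, the lower reaction energy is the more negative or less positive one; the conditions behind a free energy are an ideal gas at 1 atm for each molecule, and 298.15 K; both reactions join two molecules into one; the entropy lost with the free motion of two molecules enters only the free energy, with a plus sign.

In electronic energy the reaction energy of the chloro member is -35.2 kcal/mol and that of the fluoro member -41.8 kcal/mol; the fluoro member's reaction energy is the lower of the two, by 6.6 kcal/mol.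

The reaction energies in free energy are -18.0 kcal/mol (the chloro member) and -24.5 kcal/mol (the fluoro member): the fluoro member is lower in reaction energy by 6.5 kcal/mol.

The difference, the fluoro member's reaction energy less the chloro member's, is what a formal exchange would cost or give: the fluoro member's reaction forwards together with the chloro member's backwards.

Between electronic energy and free energy the shifts in reaction energy are +17.2 kcal/mol for the chloro member, +17.3 kcal/mol for the fluoro member: the difference goes from -6.6 kcal/mol to -6.5 kcal/mol, a change of 0.1 kcal/mol.

Within the class (461 counted pairs from 357 reactions), a pair's difference changes by a median of 0.3 kcal/mol, against 18.1 kcal/mol for a reaction energy alone, both as sizes; in eight pairs out of ten the change is 0.7 kcal/mol or less; for the 393 pairs that can be ranked in electronic energy, the ranking in free energy is the same in 378, reversed in none and too close to call in 15; this pair was itself counted.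

For one more pair from the class, take the difference in free energy to be its value in electronic energy: within 0.7 kcal/mol of that value eight times out of ten; the lower member stays the lower in 378 of 393 pairs that can be ranked; the 0.3 kcal/mol of a difference compares with 18.1 kcal/mol for a reaction energy on its own: at least double; agreement between the two settings is counted; the accuracy of the harmonic treatment is a separate matter.

The rule, applied to this pair, misses by 0.1 kcal/mol, within the 0.7 kcal/mol allowed; the fluoro member stays the lower member, in electronic energy and in free energy.

How often such an estimate holds was counted on some computed cases of the class; for further cases it may hold less often.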